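Reading the groups off `[CH:9]#[N+:4][CH2-:1].COC[CH:6]=[CH2:7]>>COC[C@@H:6]1[CH2:1][N:4]=[CH:9][CH2:7]1`, C6 of the alkene carries a methoxymethyl group and one hydrogen, C7 at its other end is a bare methylene, C1 of the ylide has two hydrogens and C9 has one. As drawn, from left to right, this step is a 1,3-dipolar cycloaddition of a nitrile ylide to an alkene. On the left stand two molecules. The nitrile ylide is a chain of three atoms: C9 is triple-bonded to N4, and N4 is joined to C1, with a formal plus charge on N4 and a formal minus charge on C1. The alkene is allyl methyl ether. On the right stands one molecule, `COC[C@H:6]1[CH2:7][CH:9]=[N:4][CH2:1]1`, a five-membered ring of C6, C1, N4, C9 and C7 with no formal charges. Two bonds are new: C9-C7 forms and C1-C6 forms. C7-C6 drops to a single bond. N4 is doubly bonded to C9 in the ring, a cyclic imine, and C6 is a stereocentre. All energies are electronic energies in the gas phase; the geometries come from B3LYP-D3(BJ)/def2-SVP and stay the same at both levels; a reaction energy is the difference between the separate, relaxed molecules of the two sides. The reaction energy of this step is -66.8 kcal/mol at B3LYP/def2-SVP, -72.3 kcal/mol at B3LYP-D3(BJ)/def2-SVP; that is a shift of -5.5 kcal/mol. Within the class, over 262 counted steps, the shift has its median at -7.4 kcal/mol; -9.0 kcal/mol to -6.1 kcal/mol holds eight of ten; this step, one of those counted, lies over that span. For a further step of this class, the class's rule gives that step's reaction energy at B3LYP-D3(BJ)/def2-SVP as the one at B3LYP/def2-SVP less 7.4 kcal/mol, allowing 1.6 kcal/mol (how far that span reaches from its median); such a margin covers the move from one level to the other and says nothing of the error left at the second. On this step: -66.8 kcal/mol less 7.4 kcal/mol gives -74.2 kcal/mol; the value computed at B3LYP-D3(BJ)/def2-SVP is -72.3 kcal/mol, 1.9 kcal/mol away, outside the margin.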